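Study notes for my later self, on this step: `[cH:9]1[cH:2][n:5][n:7][cH:1][n:3]1.CO/[CH:4]=[CH:10]/C=O>>CO[C@@H:4]1[C@@H:2]2[CH:9]=[N:3][C@@H:1]([N:7]=[N:5]2)[C@H:10]1C=O`.

The forecaster reasoned that the ring with its three nitrogens should supply the empty orbital and that the alkene should supply the filled one. The step drawn here, read from left to right, is a Diels-Alder reaction of an azine with an alkene or allene. Partner A is `[cH:9]1[cH:2][n:5][n:7][cH:1][n:3]1`, which bears C1, C2, N3, N5, N7 and C9, and partner B is `CO/[CH:4]=[CH:10]/C=O`, which bears C4 and C10.

Going round the ring of partner A: C1, N3, C9, C2, N5, N7. So C1 stands between N3 and N7, and C2 stands between C9 and N5. Partner B carries a methoxy group on C4 and an aldehyde group on C10. Reading the two sides of the drawing, C2-C4 and C1-C10 form, N5-N7 and C9-N3 rise to double bonds, and C4-C10 drops to a single bond. In the product C1 and C2 are linked by three bridges: N7-N5, N3-C9 and C10-C4.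

The forecaster argued that the methoxy group should raise the filled orbital and concentrate it on the remote carbon C10, and that the aldehyde should lower it. The forecaster concluded that the alkene would be only a moderate donor overall, and it inferred the barrier from that. The forecaster reasoned that C1 should be the most electron-deficient end of the ring because it has two nitrogen neighbours, and that it should engage the more nucleophilic C10. C1-C10 would then be clearly the shorter of the two forming bonds at the saddle point. C2 should meet the less nucleophilic end at C4, and that contact would stay considerably longer. The forecaster concluded that the transition state should be central, since the bond to C10 would be partway formed and the ring would have changed little.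

Now the calculation. The path runs in one stage, through a saddle point with a single imaginary frequency of 534i cm-1. How far apart are the reacting carbons there? The optimised structure has C1-C10 at 1.97 Å at the transition state. The forecast of 2.15 Å for C1-C10 is 0.18 Å longer than the calculated value. The other contact comes out as C2-C4 at 2.16 Å. The forecast of 2.60 Å for C2-C4 is 0.44 Å longer than the calculated value. For scale, the finished bonds stand as C1-C10 at 1.56 Å at the product end of the path and C2-C4 at 1.58 Å.

How far have the bonds come at the saddle point? One convention to fix here: bond orders are Wiberg bond orders in the IAO basis and charges are IAO charges, at B3LYP-D3(BJ)/def2-SVP. The new contacts show C1-C10 with a bond order of 0.49 at the transition state and C2-C4 with a bond order of 0.38. The bonds of the old framework show N5-N7 with a bond order of 1.67, C9-N3 with a bond order of 1.63 and C4-C10 with a bond order of 1.28. C1-C10 has covered 53% of the way to its product bond order, and C2-C4 has covered 42% of the way to its product bond order. On average the two forming bonds stand at 48% of their change in bond order, with a synchronicity of 0.88 at the transition state. The blind forecast that the transition state would be central holds: the saddle point is central.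

Charge has moved between the partners as well: partner B has given up 0.12 e of charge at the transition state, and partner A has taken up 0.12 e of charge at the transition state.

Energies next. Unless the sentence names something else, read every energy as electronic energy at ωB97M-V/def2-TZVP on geometries from B3LYP-D3(BJ)/def2-SVP in the gas phase and every barrier as measured from the separated molecules. Which orbital pair sits closest? Partner B brings the HOMO of partner B at -6.7 eV at B3LYP-D3(BJ)/def2-SVP, and partner A brings the LUMO of partner A at -2.3 eV at B3LYP-D3(BJ)/def2-SVP. The gap from the HOMO of partner B to the LUMO of partner A at B3LYP-D3(BJ)/def2-SVP, 4.4 eV, is smaller than the gap from the HOMO of partner A to the LUMO of partner B at B3LYP-D3(BJ)/def2-SVP, 5.4 eV.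

What does the geometry of the saddle point cost each partner? The electronic distortion energy of partner B at B3LYP-D3(BJ)/def2-SVP in the gas phase, 16.3 kcal/mol, is smaller than that of partner A, 29.4 kcal/mol. The 29.4 kcal/mol of electronic energy to distort partner A, the 16.3 kcal/mol of electronic energy to distort partner B and the electronic interaction energy of -22.4 kcal/mol between them add up to the barrier of 23.3 kcal/mol in electronic energy above the separated molecules at B3LYP-D3(BJ)/def2-SVP in the gas phase.

For the step as a whole, the calculation has a reaction energy of -9.0 kcal/mol in electronic energy between the separate, relaxed molecules of the two sides at ωB97M-V/def2-TZVP//B3LYP-D3(BJ)/def2-SVP in the gas phase. The climb to the saddle point comes out as a barrier that comes to 26.0 kcal/mol in electronic energy above the separated molecules at ωB97M-V/def2-TZVP//B3LYP-D3(BJ)/def2-SVP in the gas phase. The blind forecast of 23.0 kcal/mol for the barrier in electronic energy above the separated molecules at ωB97M-V/def2-TZVP//B3LYP-D3(BJ)/def2-SVP in the gas phase lies 3.0 kcal/mol under the calculated value.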